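Which bonds between the labelled atoms have to be made and which have to be broken in `CC(=O)[C:1]#[N+:5][O-:4].C[C:2](CO)=[CH2:3]>>CC(=O)[C:1]1=[N:5][O:4][C@@:2](C)(CO)[CH2:3]1`, and what barrier does the step have to pass? As drawn, from left to right, this step is a 1,3-dipolar cycloaddition of a nitrile oxide to an alkene.

Two bonds have to be made: C1-C3 forms and O4-C2 forms. None is broken outright. C1-N5, a triple bond as drawn, drops to a double bond, and C3-C2, the alkene double bond, drops to a single bond. N5-O4 is drawn as a single bond on both sides of the arrow.

The nitrile oxide `CC(=O)[C:1]#[N+:5][O-:4]` carries an acetyl group on C1, joined through its carbonyl carbon. N5 bears the formal positive charge and O4 the formal negative charge, so the chain C1, N5, O4 has a carbon at one end and an oxygen at the other. In the alkene `[CH2:3]=[C:2](C)CO`, C2 bears a methyl group and a hydroxymethyl group, and C3 is a methylene end with two hydrogens. As drawn, the carbon end of the chain joins the methylene end of the alkene, and the oxygen end joins the substituted carbon. At the saddle point the reacting atoms C1, N5, O4, C2 and C3 form a ring of five atoms.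

The product `CC(=O)[C:1]1=[N:5][O:4][C@@:2](C)(CO)[CH2:3]1` is neutral, with formal charges on neither N5 nor O4, and its new feature is a ring of five atoms. In that ring C1 bears the acetyl group and C2 is a stereocentre, bearing the methyl group, the hydroxymethyl group, O4 and C3.

Barriers from the complex of the two partners, in electronic energy, in the gas phase, on geometries optimised at B3LYP-D3(BJ)/def2-SVP. From the separated molecules this step's barrier at B3LYP/def2-SVP reads 7.0 kcal/mol; they first bind to a complex 4.3 kcal/mol below them, and from that complex the barriers here are counted. Keep basis-set superposition in mind: with a double-zeta basis, partners that sit close use each other's basis functions, so the complex and the saddle point both come out a few kcal/mol too low relative to the separated molecules. This step's barrier is 11.3 kcal/mol at B3LYP/def2-SVP and 9.6 kcal/mol at B3LYP-D3(BJ)/def2-SVP: it moves by -1.7 kcal/mol. The 1,474 steps of its class computed alike show -2.3 kcal/mol in the median for that change, eight of ten between -3.4 kcal/mol and -1.2 kcal/mol: this step lies inside that span. What to allow for on a next step of this class computed alike: 1.1 kcal/mol around the barrier at B3LYP/def2-SVP with the class's median added, as in eight of ten or more of these steps. This step's own sum, 9.0 kcal/mol, misses its barrier at B3LYP-D3(BJ)/def2-SVP by 0.6 kcal/mol: within the allowance; without the median added the miss is 1.7 kcal/mol; this step is itself among the 1,474 steps counted.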